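One fork, four ways on. The diene `C[C:8]1=[CH:2][CH:6]=[CH:3]C1` and the nitroalkene `O=[N+]([O-])[CH:1]=[CH2:5]` are the same in every case; what differs is which end of the alkene meets which end of the diene, and whether the approach goes by the name endo or exo. C8 bears the methyl group and C3 is the unsubstituted end of the diene. C1 bears the nitro group and C5 is the methylene end of the alkene. On the two meta paths C8-C5 forms and C3-C1 forms, as in `C[C:8]1=[CH:2][CH:6]=[CH:3]C1.O=[N+]([O-])[CH:1]=[CH2:5]>>C[C@:8]12C[C@H:3]([CH:6]=[CH:2]1)[C@@H:1]([N+](=O)[O-])[CH2:5]2`. On the two ortho paths C8-C1 forms and C3-C5 forms, as in `C[C:8]1=[CH:2][CH:6]=[CH:3]C1.O=[N+]([O-])[CH:1]=[CH2:5]>>C[C@@:8]12C[C@@H:3]([CH:6]=[CH:2]1)[CH2:5][C@H:1]2[N+](=O)[O-]`. In each of the four, the reacting atoms make a ring of six atoms at the transition state. The products are `C[C@@]12C=C[C@@H](C1)[C@@H]([N+](=O)[O-])C2` for exo meta, `C[C@]12C=C[C@H](C1)[C@@H]([N+](=O)[O-])C2` for endo meta, `C[C@@]12C=C[C@@H](C[C@H]1[N+](=O)[O-])C2` for endo ortho and `C[C@]12C=C[C@H](C[C@H]1[N+](=O)[O-])C2` for exo ortho.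

What has to be known before any verdict? How long is each new bond at each saddle point? Which of the two has come further, where that can be said at all? How high does each path stand above the common zero? And does the answer hang on the method?

Geometry comes before energy, and the exo meta path is taken up to begin with. In its optimised saddle point, C8-C5 at the transition state of the exo meta path, 2.12 Å, is shorter than C3-C1, 2.34 Å. Does the endo meta path look any different? There, C3-C1 at the transition state of the endo meta path, 2.34 Å, is longer than C8-C5, 2.12 Å.

Now the ortho pair, where the nitro-bearing carbon meets the methyl-bearing one. For endo ortho, C3-C5 at the transition state of the endo ortho path, 2.07 Å, is shorter than C8-C1, 2.49 Å. For exo ortho, C3-C5 at the transition state of the exo ortho path, 2.01 Å, is shorter than C8-C1, 2.63 Å.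

A length alone does not say how far a bond has come, and a definition is needed here: the charges are IAO charges and the bond orders are of Wiberg's kind, in the IAO basis, at B3LYP-D3(BJ)/def2-SVP. By that measure, at the transition state of the endo ortho path, C3-C5 is further along than C8-C1. Likewise, C3-C5 is further along than C8-C1 at the transition state of the exo ortho path. Where do the saddle points lie along the way from reactants to products? The computed answer is that the transition state is early in all four paths.

How is the charge spread over the alkene carbons at that point? The exo meta path has -0.27 e on C5 at the transition state of the exo meta path and -0.13 e on C1. The endo ortho path has -0.25 e on C5 at the transition state of the endo ortho path and -0.14 e on C1.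

Now the energies, and a convention must stand before them: what follows is electronic energy at ωB97M-V/def2-TZVP on geometries from B3LYP-D3(BJ)/def2-SVP in the gas phase wherever nothing else is named, with each barrier counted from the separated molecules. The four barriers come out as follows, in rising order of the barrier in electronic energy above the separated molecules at ωB97M-V/def2-TZVP//B3LYP-D3(BJ)/def2-SVP in the gas phase: the endo ortho path, 8.3 kcal/mol; the exo ortho path, 9.7 kcal/mol, and the endo meta path, 9.8 kcal/mol, about the same; the exo meta path, 11.4 kcal/mol. Do the products tell the paths apart? The four reaction energies stand in rising order of the reaction energy in electronic energy between the separate, relaxed molecules of the two sides at ωB97M-V/def2-TZVP//B3LYP-D3(BJ)/def2-SVP in the gas phase: the exo ortho path, -34.8 kcal/mol, and the exo meta path, -34.3 kcal/mol, and the endo ortho path, -34.2 kcal/mol, and the endo meta path, -34.0 kcal/mol, about the same.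

The verdict, then, with the method named beside it. At ωB97M-V/def2-TZVP, the endo ortho path is favoured over the exo ortho path, of the paths computed. A sceptic asks how firm that is. The levels tried do not all name the same winner. One check is to look at the geometry's own method. There the calculation yields a 1.6 kcal/mol barrier in electronic energy above the separated molecules at B3LYP-D3(BJ)/def2-SVP in the gas phase on the endo ortho path. Beside it stands a 1.3 kcal/mol barrier in electronic energy above the separated molecules at B3LYP-D3(BJ)/def2-SVP in the gas phase on the exo ortho path. The reader can set those two against the gap that carries the verdict: the barrier in electronic energy above the separated molecules at ωB97M-V/def2-TZVP//B3LYP-D3(BJ)/def2-SVP in the gas phase of the exo ortho path lies 1.4 kcal/mol above that of the endo ortho path.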